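Look at the two structures with me, and hear what somebody thought who had nothing else to go on. The forecaster reasoned that this is a thermal opening of a cyclobutene ring to a conjugated diene. It reasoned that four electrons take part and that the two ends of the breaking bond should twist in the same sense.

Before we go on with that reasoning, read the drawing yourself. The reactant is `C[C:3]1=[CH:4][C@@H:9](O)[C:2]1(C)C`, a ring of four carbon atoms: C2, C3, C4 and C9. C2 bears two methyl groups, C3 bears one, and C9 bears the hydroxy group. The product is `C[C:3](=[C:2](C)C)/[CH:4]=[CH:9]\O`, an open chain. Which bonds must change? C2-C9 breaks. C3-C2 rises to a double bond, C3-C4 drops to a single bond, and C9-C4 rises to a double bond. The reacting atoms at the transition state form a ring of four atoms.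

Now back to the forecaster. What would the substituents do to the barrier? The forecaster argued that one methyl group on C2 would have to turn inward whichever way that carbon rotates. It reasoned that the hydroxy group on C9 would turn inward too, judging from the geometry drawn for the new double bond of the product. The forecaster thought that an oxygen with lone pairs should do better turning outward, where it could mix with the developing pi system. Turning inward, the forecaster argued, would forfeit that help and would add repulsion against the inward methyl group. The methyl group on C3 was expected to matter little. The forecaster concluded that the barrier should stand above that of an unsubstituted cyclobutene.

And the look of the transition state? The forecaster pictured C2-C9 as stretched but not gone, with the pi bond between C3 and C4 expected to be only partly delocalised. It reasoned that bond breaking and the redistribution of bond order should each stand near the middle of their change, so the transition state would be central despite a release of energy overall.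

What does the calculation give? Take the geometry of the saddle point to begin with: it shows C2-C9 at 2.27 Å at the transition state. A word on definitions: bond orders are Wiberg bond orders in the IAO basis and charges are IAO charges, at B3LYP-D3(BJ)/def2-SVP on the data set's geometries. The calculation gives C2-C9 with a bond order of 0.48 at the transition state, and on how much of its change that is: C2-C9 stands at 52% of its change in bond order. Around the rest of the ring the calculation gives C3-C2 with a bond order of 1.31, C3-C4 with a bond order of 1.51 and C9-C4 with a bond order of 1.35. Is charge piling up on the two separating carbons? The calculation gives C2 with a charge of 0.03 e and C9 with a charge of 0.06 e.

Now you need energies, and for those a convention: the level is B3LYP-D3/TZVP in the gas phase and the energies are given in electronic energy, unless something else is named; a barrier is counted from the reactant as the data set optimised it on its own. The RGD1 data set reports no path followed from this saddle point at a DFT level; it assigned the saddle point to this reaction with a trained classifier; the energies, at B3LYP-D3/TZVP, are the set's own, and the bond orders and charges are ours, at B3LYP-D3(BJ)/def2-SVP on the set's geometries. The data set lists this step in the opposite direction: the side told here as the reactant is the one that it lists as the product, and the barrier told here is counted from the data set's own energies of the saddle point and of that side.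

How high is the climb? The calculation gives a barrier of 42.9 kcal/mol in electronic energy at B3LYP-D3/TZVP in the gas phase (above the reactant as the data set optimised it on its own). For the step as a whole it gives a reaction energy in electronic energy at B3LYP-D3/TZVP in the gas phase (between the molecules of the two sides, each as the data set optimised it on its own) that comes to -9.3 kcal/mol. For the way back it gives a 52.2 kcal/mol reverse barrier in electronic energy at B3LYP-D3/TZVP in the gas phase (above the product as the data set optimised it on its own).

That leaves the verdicts, item by item. On the barrier: the blind forecast of 39.0 kcal/mol for the barrier in electronic energy at B3LYP-D3/TZVP in the gas phase (above the reactant as the data set optimised it on its own) was 3.9 kcal/mol too low. On the breaking bond: the blind forecast of 2.15 Å for C2-C9 at the transition state was 0.12 Å too short, which counts as a hit. On the position of the saddle point: the blind forecast that the transition state would be central holds: the saddle point is central.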